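In the reactant `C#[C:6][CH2:9][N@@H+:3]([C:1](=C)C)[CH2-:7]` the nitrogen N3 carries a formal positive charge and four substituents: a hydrogen, the carbanionic methylene C7, the propargylic methylene C9 and the vinylic carbon C1 of an isopropenyl group. C1 bears a methyl group and a terminal methylene through its double bond. C9 is attached to the alkyne carbon C6, whose partner in the triple bond is the terminal carbon with its hydrogen. The negative charge on C7 thus stands directly beside the positive nitrogen. In the product `C#[C:6][CH2:7][NH:3][CH2:9][C:1](=C)C` both formal charges are gone, and N3 is a neutral secondary amine that still holds C7 and C9. The groups on these two carbons have changed places with their surroundings. C7-C6 forms, so the ethynyl unit now hangs on the former carbanion. C9-C6 breaks, which frees C9 of the alkyne. C9-C1 forms, which puts the isopropenyl group on C9. N3-C1 breaks, which removes that group from nitrogen. Two bonds form and two break in the same step, and both migrating carbons, C6 and C1, are unsaturated.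

The saddle point and the minima on both sides of it were optimised at B3LYP-D3(BJ)/def2-SVP; every other level enters as a single point on those geometries. How high does a saddle point lie that rearranges four bonds at once, and how much energy is set free when the charges are cancelled? A convention is needed beforehand: unless something else is named, an energy here is an electronic energy at B3LYP-D3(BJ)/def2-SVP in the gas phase, and a barrier is counted from the minimum at the reactant end of the path. For the climb the optimisation yields a barrier of 54.0 kcal/mol in electronic energy above the minimum at the reactant end of the path at B3LYP-D3(BJ)/def2-SVP in the gas phase. The step ends with a reaction energy in electronic energy between the minima at the two ends of the path at B3LYP-D3(BJ)/def2-SVP in the gas phase that comes to -73.8 kcal/mol.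

How far does the barrier depend on the level chosen? The nearest variant leaves out the dispersion correction and shows a barrier of 53.0 kcal/mol in electronic energy above the minimum at the reactant end of the path at B3LYP/def2-SVP//B3LYP-D3(BJ)/def2-SVP in the gas phase. Stated as a difference, at B3LYP-D3(BJ)/def2-SVP, in electronic energy, the D3(BJ) dispersion term moves the barrier, counted from the minimum at the reactant end of the path, by 1.0 kcal/mol, which counts as about the same. The reaction energy has its counterpart in a reaction energy in electronic energy between the minima at the two ends of the path at B3LYP/def2-SVP//B3LYP-D3(BJ)/def2-SVP in the gas phase that comes to -75.6 kcal/mol. Next in line is a level with another functional and another basis set, which has a barrier of 59.1 kcal/mol in electronic energy above the minimum at the reactant end of the path at M06-2X/def2-TZVP//B3LYP-D3(BJ)/def2-SVP in the gas phase. Against the level of the geometry, going from B3LYP-D3(BJ)/def2-SVP to M06-2X/def2-TZVP//B3LYP-D3(BJ)/def2-SVP, in electronic energy in the gas phase, raises the barrier, counted from the minimum at the reactant end of the path, by 5.1 kcal/mol. The same single points lead to a reaction energy in electronic energy between the minima at the two ends of the path at M06-2X/def2-TZVP//B3LYP-D3(BJ)/def2-SVP in the gas phase that comes to -71.7 kcal/mol. The remaining level returns a barrier of 60.6 kcal/mol in electronic energy above the minimum at the reactant end of the path at ωB97M-V/def2-TZVP//B3LYP-D3(BJ)/def2-SVP in the gas phase. Beside it stands a reaction energy in electronic energy between the minima at the two ends of the path at ωB97M-V/def2-TZVP//B3LYP-D3(BJ)/def2-SVP in the gas phase that comes to -71.7 kcal/mol. For the barrier, going from B3LYP-D3(BJ)/def2-SVP to ωB97M-V/def2-TZVP//B3LYP-D3(BJ)/def2-SVP, in electronic energy in the gas phase, raises the barrier, counted from the minimum at the reactant end of the path, by 6.6 kcal/mol.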